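As drawn, `COc1ccc(C[C:9]#[CH:4])cc1.C[S:3][OH:7]>>COc1ccc(C/[CH:9]=[CH:4]/[S@:3](C)=[O:7])cc1` places a methylene group on the alkyne carbon C9, one hydrogen on the terminal carbon C4, and a methyl group and O7 on S3, with H7 on O7. The step drawn here, read from left to right, is a syn addition of a sulfenic acid to an alkyne over five centres, giving the vinyl sulfoxide.

The left side holds two molecules. The alkyne `[CH:4]#[C:9]Cc1ccc(OC)cc1` has its triple bond at the end of the chain, and the methylene group on C9 links it to a benzene ring with a methoxy group in the para position. The sulfenic acid `C[S:3][OH:7]` has a divalent sulfur, S3, bonded to a methyl group and to the hydroxyl oxygen O7. The right side holds one molecule, the vinyl sulfoxide `COc1ccc(C/[CH:9]=[CH:4]/[S@:3](C)=[O:7])cc1`. C4-S3 and C9-H7 are new bonds on this side. The bond O7-H7 is lost, as H7 passes from O7 to C9. C9-C4 is a triple bond in the alkyne and a double bond in the product. In the product, C9 bears the former H7 and the methylene group, and C4 bears its hydrogen and S3. S3 bears the methyl group, C4 and O7, and its link to oxygen, a single bond in the acid, is drawn as a double bond in the sulfoxide. S3 is drawn with a defined configuration, and the methylene group and S3 are drawn trans across the double bond.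

The two levels differ in how the energy is computed, not in the structures: the geometries are those of B3LYP-D3(BJ)/def2-SVP; by reaction energy is meant the difference between the separate, relaxed molecules of the two sides; electronic energies in the gas phase are used throughout. At B3LYP/def2-SVP this step's reaction energy is -20.8 kcal/mol; at B3LYP-D3(BJ)/def2-SVP it is -27.1 kcal/mol; that is a shift of -6.3 kcal/mol. For this class (339 counted steps), the median shift is -6.9 kcal/mol, with eight of ten between -9.5 kcal/mol and -5.3 kcal/mol; this step, one of those counted, lies inside that span. On a further step of the class, the class's rule gives that step's reaction energy at B3LYP-D3(BJ)/def2-SVP as the one at B3LYP/def2-SVP less 6.9 kcal/mol; 2.6 kcal/mol is the margin, as far as that span reaches from the median; that margin is on the change of level alone. This step by the rule: -20.8 kcal/mol less 6.9 kcal/mol comes to -27.7 kcal/mol; the value computed at B3LYP-D3(BJ)/def2-SVP is -27.1 kcal/mol; the difference, 0.6 kcal/mol, is inside the margin; if the 6.9 kcal/mol is left out, the gap comes to 6.3 kcal/mol.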